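The chloro member is `Cl[C:3]([CH:2]=[C:1]=[O:6])=[O:7].C[C:4](C(F)(F)F)=[O:5]>>C[C@:4]1(C(F)(F)F)[O:7][C:3](Cl)=[CH:2][C:1](=[O:6])[O:5]1`, and the 4-chlorophenyl member is `Clc1ccc([C:3]([CH:2]=[C:1]=[O:6])=[O:7])cc1.C[C:4](C(F)(F)F)=[O:5]>>C[C@@:4]1(C(F)(F)F)[O:7][C:3](c2ccc(Cl)cc2)=[CH:2][C:1](=[O:6])[O:5]1`.

Taken from left to right as drawn, the one reaction is a [4+2] cycloaddition of an alpha-oxoketene with a carbonyl compound to a 1,3-dioxin-4-one and so is the other.

Both left-hand sides hold the same ketone, whose carbonyl carbon C4 bears a methyl group and a trifluoromethyl group and whose carbonyl oxygen is O5. Both also hold an alpha-oxoketene with the same labelled chain: O6 is doubly bonded to C1, C1 is doubly bonded to C2, C2 is singly bonded to C3, and C3 is doubly bonded to O7. Each right-hand side is one molecule with a six-membered ring. The atoms of that ring, in sequence, are O7, C3, C2, C1, O5 and C4. In both members, two bonds form: O7-C4 and C1-O5. No pair of atoms bonded on the left-hand side is parted on the right-hand side. O7-C3, C2-C1 and C4-O5 each drop to a single bond, and C3-C2 rises to a double bond. The one group that is changed stands on C3: a chlorine atom in the chloro member, a 4-chlorophenyl ring in the 4-chlorophenyl member. It stands on C3 on both sides, so it sits on an atom whose bonds change, and next to O7, an atom of a new bond. In the 4-chlorophenyl ring, the chlorine atom is further off, para to the ring carbon bonded to C3.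

A difference of 1.0 kcal/mol or less is too close to call; above that, the lower reaction energy is the more negative or less positive one; in the solvent model no structure is relaxed again: reactants and products stand as optimised in the gas phase; only the medium changes; the reaction energies stay electronic and at B3LYP-D3(BJ)/def2-SVP; one definition serves both members: right-hand side less left-hand side, taken between the separate, relaxed molecules of the two sides.

The chloro member has a reaction energy of -20.2 kcal/mol in the gas phase, the 4-chlorophenyl member one of -33.3 kcal/mol; the 4-chlorophenyl member's reaction energy is the lower of the two, by 13.1 kcal/mol.

For the reaction energy in a conductor-like polarizable continuum model of toluene the calculation returns -18.8 kcal/mol for the chloro member and -32.0 kcal/mol for the 4-chlorophenyl member; the two differ by 13.2 kcal/mol, with the 4-chlorophenyl member the lower.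

The 4-chlorophenyl member's reaction energy less the chloro member's equals the energy of an exchange on paper, in which the 4-chlorophenyl member's reaction runs forwards and the chloro member's backwards.

Between the gas phase and the conductor-like model of toluene the shifts in reaction energy are +1.4 kcal/mol for the chloro member, +1.3 kcal/mol for the 4-chlorophenyl member; the difference between the two changes by 0.1 kcal/mol, from -13.1 kcal/mol to -13.2 kcal/mol.

Within the class (824 counted pairs from 468 reactions), signs aside, the median is 0.9 kcal/mol for a reaction energy's shift and 0.3 kcal/mol for a difference's change, and 0.6 kcal/mol bounds the change in eight pairs out of ten; for the 551 pairs that can be ranked in the gas phase, the ranking in the conductor-like model of toluene is the same in 524, reversed in none and too close to call in 27; that count includes this pair.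

If a further pair from the class is to be judged, the difference in the gas phase is kept as the estimate in the conductor-like model of toluene, with 0.6 kcal/mol either way covering eight cases out of ten; the lower member stays the lower in 524 of 551 pairs that can be ranked; single reaction energies are shifted at least twice as much, 0.9 kcal/mol against 0.3 kcal/mol in the median; agreement between the two settings is counted; the accuracy of the continuum model is a separate matter.

The rule, applied to this pair, misses by 0.1 kcal/mol, within the 0.6 kcal/mol allowed; the ranking is the same both times: the 4-chlorophenyl member lies lower in the gas phase and in the conductor-like model of toluene.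

How often such an estimate holds was counted on some computed cases of the class; for further cases it may hold less often.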